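The formyl member: `[CH2:5]=[CH:2][CH:9]=[O:4].CCO[CH:8]=[CH2:1]>>CCO[C@H:8]1[CH2:5][CH:2]=[CH:9][O:4][CH2:1]1`. The trifluoroacetyl member: `FC(F)(F)[C:9]([CH:2]=[CH2:5])=[O:4].CCO[CH:8]=[CH2:1]>>CCO[C@H:8]1[CH2:5][CH:2]=[C:9](C(F)(F)F)[O:4][CH2:1]1`. The two reactions shown share their class: either one, taken from left to right as drawn, is a hetero-Diels-Alder reaction of a heterodiene with an alkene.

One change separates the two: the hydrogen on C9 of the formyl member is a trifluoromethyl group in the trifluoroacetyl member. Each left-hand side holds two molecules. In one, the methylene end C5 is doubly bonded to C2, C2 is singly bonded to C9, and C9 is doubly bonded to O4; C9 and O4 belong to the group on C2, formyl in one member and trifluoroacetyl in the other. In the second molecule, C8 carries an ethoxy group and is doubly bonded to the methylene end C1. Each right-hand side holds one molecule, a six-membered ring of C8, C5, C2, C9, O4 and C1, with the ethoxy group on C8. C5-C8 forms and O4-C1 forms, the two new bonds. C5-C2 drops to a single bond, C9-O4 drops to a single bond, and C8-C1 drops to a single bond. C2-C9 rises to a double bond. The trifluoromethyl group sits on C9 on both sides: on the left on the carbonyl carbon, on the right on a ring carbon between C2 and O4. That places it on an atom whose bonds change, next to O4, which carries a new bond.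

Lower means further towards the negative; at 1.0 kcal/mol or less apart, two reaction energies are too close to call; for both members the reaction energy is taken between the separate, relaxed molecules of the two sides, right-hand side less left-hand side; only the level changes; the reaction energies stay electronic and in the gas phase; the same structures, those optimised at B3LYP-D3(BJ)/def2-SVP, are used at both levels. At M06-2X/def2-TZVP the formyl member shows a reaction energy of -27.6 kcal/mol, the trifluoroacetyl member one of -31.2 kcal/mol; the two differ by 3.6 kcal/mol, with the trifluoroacetyl member the lower. The reaction energies at ωB97M-V/def2-TZVP are -26.6 kcal/mol (the formyl member) and -30.1 kcal/mol (the trifluoroacetyl member): a difference of 3.5 kcal/mol, and the trifluoroacetyl member lies lower. Subtracting the formyl member's reaction energy from the trifluoroacetyl member's gives the energy of a formal exchange: the trifluoroacetyl member's reaction forwards, the formyl member's backwards. From M06-2X/def2-TZVP to ωB97M-V/def2-TZVP, +1.0 kcal/mol is the shift of the formyl member's reaction energy and +1.1 kcal/mol that of the trifluoroacetyl member's; the difference was -3.6 kcal/mol and becomes -3.5 kcal/mol: a change of 0.1 kcal/mol. For 112 pairs from 141 reactions of the class, a reaction energy shifts by 0.5 kcal/mol in the median, a difference by 0.3 kcal/mol (sizes only); eight in ten differences change by 0.5 kcal/mol at most; a lower member is named at M06-2X/def2-TZVP in 85 pairs; at ωB97M-V/def2-TZVP that member stays lower in 80, gives way in none, and the call is too close in 5; this pair was itself counted. If the pair is a new one of this class, take the difference as it stands at M06-2X/def2-TZVP and use that value at ωB97M-V/def2-TZVP: eight pairs out of ten stay within 0.5 kcal/mol; the ranking is kept in 80 of 85 ranked pairs; for a single reaction energy the median shift is 0.5 kcal/mol, above the difference's 0.3 kcal/mol yet under two times that; the 0.5 kcal/mol reflects how the differences scatter, not how accurate either level is. In this pair the difference changes by 0.1 kcal/mol, within the rule's 0.5 kcal/mol; the trifluoroacetyl member stays the lower member, at M06-2X/def2-TZVP and at ωB97M-V/def2-TZVP.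

How often such an estimate holds was counted on some computed cases of the class; for further cases it may hold less often.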